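Both reacting carbons carry an amino group, and the step as drawn is `C/[C:4](N)=[N:3]\[CH:1](N)[N:2](C)N>>C[C:4](N)(/[N:3]=[CH:1]/N)[N:2](C)N`. In this step, as in every member of its class, a carbon-nitrogen bond forms, a carbon-nitrogen bond breaks, a carbon-nitrogen single bond becomes a double bond and a carbon-nitrogen double bond becomes a single bond; the members are steps that start from one molecule, all from a public data set and recomputed here. Membership goes by the changing bonds and by which of them share an atom, not by what else the molecule bears; the largest member has 10 non-hydrogen atoms. The reactant is an open chain. C4 carries a methyl group and an amino group and is double-bonded to N3. N3 has a single bond to C1, which carries one hydrogen, an amino group and N2. N2 bears a methyl group and an amino group of its own. The reacting atoms run C4, N3, C1, N2 along the chain, with N3 between the two carbons, and C1 and N3 stand between N2 and C4. N2 has no bond to C4 in the reactant. In the step the N2-C4 bond forms and the C1-N2 bond breaks. C4-N3 drops to a single bond, and C1-N3 rises to a double bond. At the saddle point C1, N2, C4 and N3 form a ring of four atoms. In the product C4 has four single bonds: to its methyl group, its amino group, N3 and N2. C1 bears one hydrogen, its amino group and the double bond to N3. The two barriers told here count from the minimum at the reactant end of the path; in this class one molecule passes through the saddle point; all at B3LYP-D3(BJ)/def2-SVP in the gas phase, the geometries and harmonic frequencies too. The zero-point energy is the vibrational energy left at absolute zero; the saddle point's share less the starting point's is added to the electronic barrier. This step's barrier: 42.7 kcal/mol in electronic energy, 40.3 kcal/mol with zero-point energy; the correction is -2.4 kcal/mol. 99 of this class's steps give a median correction of -1.6 kcal/mol; their middle four fifths span -2.5 kcal/mol to -0.8 kcal/mol; the step told here lies inside that range. A margin of 0.9 kcal/mol around the electronic barrier less 1.6 kcal/mol took in at least four in five of these steps: keep it for a further step. 42.7 kcal/mol less 1.6 kcal/mol leaves 41.1 kcal/mol; computed: 40.3 kcal/mol; the gap, 0.8 kcal/mol, lies inside the margin. This step's electronic barrier is better taken from ωB97M-V/def2-TZVP, which on the same geometries gives 50.4 kcal/mol.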